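Asked: given `C[Si:3](C)(C)[O:6]/[CH:2]=[CH:8]\[C:7](CC#N)=[O:5]>>C[Si:3](C)(C)[O:5]/[C:7](CC#N)=[CH:8]\[CH:2]=[O:6]`, what becomes of the bonds O5-Si3 and O6-Si3, and what barrier does the step carry? The step drawn here, read from left to right, is a 1,5-shift of a silyl group between the two oxygens of a silyl enol ether of a 1,3-dicarbonyl compound. O5-Si3 forms and O6-Si3 breaks. The reactant is one neutral molecule, with no formal charge on any atom. Its silicon atom, Si3, bears three methyl groups and is bonded to O6. O6 is bonded to C2, a carbon carrying one hydrogen, and C2 is joined by a double bond to C8, which also carries one hydrogen. C8 is bonded to C7, the carbonyl carbon of a ketone, whose oxygen is O5. The remaining substituent on C7 is a cyanomethyl group, a methylene carbon bearing the cyano group. Across the double bond between C2 and C8, O6 and C7 stand cis as drawn. The chain O6, C2, C8, C7, O5 connects the two oxygens, and in the reactant Si3 stands at its O6 end. The three methyl groups remain on Si3 and the cyanomethyl group remains on C7. Along the chain, C7-C8 rises to a double bond and C8-C2 drops to a single bond. C2-O6 rises to a double bond and O5-C7 drops to a single bond. The product `C[Si:3](C)(C)[O:5]/[C:7](=[CH:8]\[CH:2]=[O:6])CC#N` is an aldehyde at C2, with O6 free of silicon, and a silyl enol ether at O5, which now bears Si3. Across the new double bond, O5 and C2 stand cis as drawn. Gas phase, electronic energies, barriers from the reactant at its lowest located minimum; the geometries come from B3LYP-D3(BJ)/def2-SVP. This step's barrier reads 13.5 kcal/mol at B3LYP/def2-SVP and 14.2 kcal/mol at B3LYP-D3(BJ)/def2-SVP, a move by +0.7 kcal/mol. That move has a median of -0.3 kcal/mol in its class (49 steps computed alike) and runs from -0.8 kcal/mol to +0.5 kcal/mol in eight of ten: this step lies over the upper end of that span. The class's median move, -0.3 kcal/mol, is small: what counts on a next step of this class computed alike is the allowance: the barrier at B3LYP/def2-SVP with the median added came within 0.8 kcal/mol of the barrier at B3LYP-D3(BJ)/def2-SVP in eight of ten or more of these steps. This step's own sum, 13.2 kcal/mol, misses its barrier at B3LYP-D3(BJ)/def2-SVP by 1.0 kcal/mol: more than the allowance.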